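`C[c:10]1[n:9][n:1][cH:3][n:4][n:11]1.CO[C:7]#[CH:5]`

The bonds C10-C7 and C3-C5 have to be made in `C[c:10]1[n:9][n:1][cH:3][n:4][n:11]1.CO[C:7]#[CH:5]>>CO[C:7]1=[CH:5][C@@H:3]2[N:1]=[N:9][C@@:10]1(C)[N:11]=[N:4]2`: what else changes, and how high is the barrier of this step? As drawn, from left to right, this step is a Diels-Alder reaction of an azine with an alkyne.

The azine is `C[c:10]1[n:9][n:1][cH:3][n:4][n:11]1`, a six-membered ring in which C10 and C3 stand opposite each other, linked by N9-N1 on one side and by N11-N4 on the other. C10 carries a methyl group and C3 a hydrogen. The alkyne is `[CH:5]#[C:7]OC`: C7 carries a methoxy group, C5 a hydrogen, and C7-C5 is the triple bond. C10-C7 forms between the methyl-bearing ring carbon and the methoxy-bearing alkyne carbon, and C3-C5 forms between the two carbons that bear hydrogen. No bond breaks. C7-C5 drops to a double bond. N9-N1 rises to a double bond, as does N11-N4. C10-N9 drops to a single bond, as do C10-N11, C3-N1 and C3-N4. What is new in the product is a bicycle: C10 and C3 are its bridgeheads, joined by three two-atom bridges. C10 now bears the methyl group, N9, N11 and C7; C3 now bears its hydrogen, N1, N4 and C5.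

The class here is one where two molecules meet at the saddle point; the barriers stand above the separated molecules, and B3LYP-D3(BJ)/def2-SVP supplied energies, geometries and harmonic frequencies, for ideal gases at 298.15 K, 1 atm each. The Gibbs free energy of activation is the electronic barrier plus the changes in zero-point energy and thermal enthalpy, plus the entropy term, which is minus the temperature times the change in entropy. The correction of +14.1 kcal/mol carries this step's electronic barrier, 13.3 kcal/mol, to the barrier in free energy, 27.4 kcal/mol. At the saddle point the two partners travel and tumble as one body; the free motion that is lost shows in the entropy term, +13.8 kcal/mol by itself. 182 steps counted for the class: a median correction of +14.5 kcal/mol, four in five between +12.5 kcal/mol and +16.4 kcal/mol; this step's correction lies inside that range. An estimate for a further step of the class: its electronic barrier and 14.5 kcal/mol on top, give or take 2.0 kcal/mol; at least four counted steps in five bear that out. The rule's answer for this step is 27.8 kcal/mol, the calculated barrier 27.4 kcal/mol; they part by 0.4 kcal/mol: inside the margin.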